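Which groups sit on the reacting atoms, and next to them, in this step? `C[C:3]#[N+:9][C-:1](c1ccncc1)[CH:2]=[CH2:6]>>C[C:3]1=[N:9][C:1](c2ccncc2)=[CH:2][CH2:6]1`

The step drawn here, read from left to right, is a 1,5-electrocyclisation of a C-vinyl nitrile ylide.

C1 carries a pyridine ring, joined through the ring carbon opposite the ring nitrogen, and it also carries the vinyl group, whose inner carbon is C2 and whose end is the methylene carbon C6. C1 has no hydrogen and C2 has one. C3 carries a methyl group. The reacting ends are C3 and C6, and the chain between them runs through N9, C1 and C2.

What stands on each side? The reactant is an open chain in which C3 is triply bonded to N9, N9 bears a formal plus charge and C1 bears a formal minus charge. The product has no formal charges. Its new ring is five-membered, made of four carbons and one nitrogen.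

Which bonds differ between the two sides? C3-C6 forms and closes the ring, and it is the one new bond. No bond breaks as drawn. C3-N9 drops to a double bond. C1-C2 rises to a double bond. C2-C6 drops to a single bond.

All energies are electronic energies in the gas phase; a reaction energy is the difference between the reactant and the product, each at its lowest located minimum; the two levels differ in how the energy is computed, not in the structures: the geometries are those of B3LYP-D3(BJ)/def2-SVP. At B3LYP-D3(BJ)/def2-SVP this step's reaction energy is -42.1 kcal/mol; at B3LYP-D3(BJ)/def2-TZVP it is -40.9 kcal/mol; the shift is +1.2 kcal/mol. For this class (99 counted steps), the same change of level shifts the reaction energy by +1.2 kcal/mol in the median, by +0.6 kcal/mol to +1.9 kcal/mol in eight of ten; among those counted, this step lies inside that span. On a further step of the class, its reaction energy at B3LYP-D3(BJ)/def2-SVP plus 1.2 kcal/mol stands for the one at B3LYP-D3(BJ)/def2-TZVP, give or take 0.7 kcal/mol, as far as that span reaches from the median; that margin is on the change of level alone. Worked on this step, -42.1 kcal/mol plus 1.2 kcal/mol makes -40.9 kcal/mol: the value at B3LYP-D3(BJ)/def2-TZVP, to the tenth. This step's reaction energy is better taken from ωB97M-V/def2-TZVP, which on the same geometries gives -51.5 kcal/mol.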